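`C[c:4]1[n:3][c:7](C)[nH:8][c:1]1O`

Methyl groups sit on C4 and C7, a hydroxyl group sits on C1 and a hydrogen sits on N8 in the step `C[c:4]1[n:3][c:7](C)[nH:8][c:1]1O>>[H]/[N:8]=[C:1](\O)[C:4]1(C)[N:3]=[C:7]1C`. The steps of its class are taken from two public data sets and computed anew: those in which the same pattern of bonds between the same elements forms, breaks and changes in order.

What is the reactant? The molecule `C[c:7]1[n:3][c:4](C)[c:1](O)[nH:8]1` is an imidazole, a five-membered ring of three carbons and two nitrogens that runs C1, C4, N3, C7, N8 and back to C1. C7 stands between the two nitrogens. C1 and C4 are the two ring carbons bonded to each other, and each has one ring nitrogen as its other ring neighbour: N8 for C1, N3 for C4. N3 bears no hydrogen and no group. Neither side of the step bears a formal charge, and both sides hold the same atoms.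

Which bonds are made and lost? C7 and C4 have no bond between them in the reactant, and C7-C4 forms. N8-C7 breaks, which opens the five-membered ring. That makes one bond formed and one broken.

Which of the remaining ring bonds change their order? C1-C4 drops to a single bond, and so does C4-N3. N8-C1 rises to a double bond, and C7-N3 rises to a double bond as well.

What is new in the product `[H]/[N:8]=[C:1](\O)[C:4]1(C)[N:3]=[C:7]1C`? It has a three-membered ring of C4, N3 and C7, with a double bond between N3 and C7. C4 now bears four single bonds, one of them to C1. Outside the ring, C1 bears the hydroxyl group and a double bond to N8, which still has its hydrogen.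

Barriers from the minimum at the reactant end of the path, in electronic energy, in the gas phase, on geometries optimised at B3LYP-D3(BJ)/def2-SVP. This step's barrier reads 93.5 kcal/mol at B3LYP/def2-SVP and 93.2 kcal/mol at B3LYP-D3(BJ)/def2-SVP, a move by -0.3 kcal/mol. Over 52 steps of the class, computed alike, that change has a median of +0.2 kcal/mol; its middle eight tenths run from -0.2 kcal/mol to +0.5 kcal/mol: this step lies under the lower end of that span. A small median move, +0.2 kcal/mol: what counts on a next step of this class computed alike is the allowance, 0.4 kcal/mol around the barrier at B3LYP/def2-SVP with the median added: it held in eight of ten or more of these steps. On this step itself 93.5 kcal/mol with the median added gives 93.7 kcal/mol, 0.5 kcal/mol from the 93.2 kcal/mol at B3LYP-D3(BJ)/def2-SVP: outside that allowance; taken as it is, the barrier at B3LYP/def2-SVP misses that at B3LYP-D3(BJ)/def2-SVP by 0.3 kcal/mol; this step is one of the 52 steps counted.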